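In `Cl[C:3]#[N+:7][O-:1].CS(=O)(=O)[C:9]#[N:2]>>CS(=O)(=O)[c:9]1[o:1][n:7][c:3](Cl)[n:2]1` the bonds to be made are C3-N2 and O1-C9, and none of the drawn bonds disappears. As drawn, from left to right, this step is a 1,3-dipolar cycloaddition of a nitrile oxide to a nitrile.

The nitrile oxide, `[O-:1][N+:7]#[C:3]Cl`, is a chain of four atoms: chlorine, C3, N7, O1. C3 carries the chlorine and is tied to N7 by a triple bond. N7 bears the formal plus charge, O1 bears the formal minus charge, and N7-O1 is a single bond as drawn. The two ends of this molecule that can take a new bond are C3 and O1, with N7 in the middle.

The nitrile, `CS(=O)(=O)[C:9]#[N:2]`, is methanesulfonyl cyanide. Its sulfur carries a methyl group and two oxygens, and its fourth link goes to C9. C9 is joined to N2 by a triple bond, and N2 bears nothing else. These two atoms are the reacting part of this molecule; the methyl group and the two sulfur oxygens stand outside the bonds that change.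

The pairing is crosswise: C3, the carbon with the chlorine, takes N2, the nitrile nitrogen, and O1, the negative oxygen, takes C9, the carbon with the sulfur. C3-N7 drops to a double bond, and so does N2-C9. The product, `CS(=O)(=O)[c:9]1[n:2][c:3](Cl)[n:7][o:1]1`, has a new five-membered ring, an oxadiazole, and no formal charges. In that ring C3 bears the chlorine, C9 bears the methanesulfonyl group, and O1, N7 and N2 bear no substituent.

Electronic energies in the gas phase, barriers from the separated molecules; both levels on geometries from B3LYP-D3(BJ)/def2-SVP. 7.8 kcal/mol at B3LYP/def2-SVP, 2.7 kcal/mol at B3LYP-D3(BJ)/def2-SVP: this step's barrier moves by -5.1 kcal/mol between the two. Of its class 56 steps are computed alike: for them that move has a median of -4.9 kcal/mol, and eight of ten lie between -5.7 kcal/mol and -4.2 kcal/mol: this step lies inside that span. The barrier at B3LYP/def2-SVP with the class's median added came within 0.8 kcal/mol of the barrier at B3LYP-D3(BJ)/def2-SVP in eight of ten or more of these steps: allow for as much on a next step of the class. For this step the sum is 2.9 kcal/mol and the barrier at B3LYP-D3(BJ)/def2-SVP 2.7 kcal/mol: 0.2 kcal/mol apart, within the allowance; with nothing added the two barriers lie 5.1 kcal/mol apart; this step is itself among the 56 steps counted.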